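What has to happen for `CC1NC1O` and `C=CC` to end as the single open-chain aldehyde `CC(C)NC(C)C=O`, and what does it cost? The labelled reaction is `CC1[NH:1][CH:7]1[OH:8].C[CH:5]=[CH2:4]>>CC([NH:1][CH:5](C)[CH3:4])[CH:7]=[O:8]`.

Begin with what the drawings show. In the reactant, N1 and C7 are two members of a three-membered ring, and C7 carries a hydroxyl group, O8 with H8 on it. The other ring carbon bears a methyl group. The alkene has a methylene carbon, C4, and a carbon C5 that bears a methyl group. In the product, N1 is bonded to C5, the former H8 is bonded to C4, and C7 is an aldehyde carbon. So four bonds change hands. C4-H8 forms and C5-N1 forms. O8-H8 breaks and N1-C7 breaks. In addition, C7-O8 rises to a double bond and C5-C4 drops to a single bond. Counting round N1, C7, O8, H8, C4 and C5 gives a ring of six reacting atoms.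

The drawings leave the sceptic's questions open. Where does H8 stand between O8 and C4 at the saddle point? How wide is the gap between N1 and C5 there, and how much is the three-membered ring opened? For the distances the calculation gives C4-H8 at 1.26 Å and C5-N1 at 2.48 Å and O8-H8 at 1.38 Å and N1-C7 at 1.94 Å at the transition state.

Lengths of different kinds of bond are awkward to set side by side, which calls for another yardstick: by bond order is meant the Wiberg bond order in the IAO basis, by charge the IAO charge, at B3LYP-D3(BJ)/def2-SVP on the data set's geometries. How far have the two new bonds come? On the hydrogen transfer to carbon, C4-H8 stands at 57% of its change in bond order at the transition state, while on the nitrogen side C5-N1 stands at 28% of its change in bond order. The calculation finds that at the transition state, C5-N1 is less advanced than C4-H8. And the two bonds that break? Here O8-H8 stands at 64% of its change in bond order at the transition state, and N1-C7 stands at 52% of its change in bond order. Against the new bond to nitrogen, N1-C7 is further along than C5-N1 at the transition state.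

With N1 held by two partial bonds, does charge gather on it? The calculation puts -0.52 e on N1 at the transition state, beside 0.04 e on C5.

Does the saddle point look like one side or the other? On average the four forming and breaking bonds have made 51% of their change in bond order on average, and the transition state is central.

Only now the energies, and whose they are. The saddle point and the energies, at B3LYP-D3/TZVP, come from the RGD1 data set, which assigned the saddle point to this reaction with a trained classifier and reports no path followed from it at a DFT level; ours, on the data set's geometries, are the bond orders and charges, at B3LYP-D3(BJ)/def2-SVP. As convention, what follows is electronic energy at B3LYP-D3/TZVP in the gas phase wherever nothing else is named, with each barrier counted from the separate reactants, each as the data set optimised it on its own. How high is the climb? The calculation gives a 38.1 kcal/mol barrier in electronic energy at B3LYP-D3/TZVP in the gas phase (above the separate reactants, each as the data set optimised it on its own). How do the two sides compare? It gives a reaction energy of -40.1 kcal/mol in electronic energy at B3LYP-D3/TZVP in the gas phase (between the molecules of the two sides, each as the data set optimised it on its own). And the way back? For that the calculation gives a reverse barrier in electronic energy at B3LYP-D3/TZVP in the gas phase (above the product as the data set optimised it on its own) that comes to 78.3 kcal/mol. A second calculation, at the more reliable ωB97M-V/def2-TZVP//B3LYP-D3(BJ)/def2-SVP and with each molecule at its lowest located minimum, gives this step a forward barrier of 47.4 kcal/mol.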